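`O=[CH:4]O.N/[N:8]=[CH:1]\O`

A ring of four atoms: that was the first thing the forecaster pictured on seeing the two molecules. It reasoned that H4 would travel on a bent path while a carbon-carbon bond is built at the neighbouring centre. The forecaster judged that such an addition across a polar double bond should be costly. It thought that the substituents would give some relief, and it thought that the hydroxyl group on C1 would take part of that relief back. The forecaster therefore expected a high barrier. It reasoned that the bonds made and the bonds given up should come close to balancing in energy. From that balance it expected a saddle point in the middle of the path. There the forecaster pictured the new carbon-carbon contact as still long, and it pictured the bond from carbon to hydrogen as clearly stretched.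

Now I go through it myself, step by step. I start with who is who: partner A is `O=[CH:4]O`, which bears H4 and C4, and partner B is `N/[N:8]=[CH:1]\O`, which bears C1 and N8. I read the changes off the drawing. C1-C4 forms. N8-H4 forms. C4-H4 breaks. C1-N8 is drawn double on the left and single on the right. The reacting atoms C1, C4, H4 and N8 close the ring of four.

Geometry comes next. I take the carbon-carbon contact. The optimised saddle point has a C1-C4 distance of 1.54 Å at the transition state, and the path ends with a C1-C4 distance of 1.53 Å at the product end of the path. The blind forecast of 2.10 Å for C1-C4 at the transition state was 0.56 Å too long.

I move on to the hydrogen. It starts from a C4-H4 distance of 1.11 Å at the reactant end of the path. At the top I find a C4-H4 distance of 1.26 Å at the transition state and an N8-H4 distance of 1.68 Å. On the carbon side of that transfer, the forecast of 1.40 Å for C4-H4 was 0.14 Å too long, which counts as a hit.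

How far has each bond come? A convention is needed here: the charges are IAO charges and the bond orders are of Wiberg's kind, in the IAO basis, at B3LYP-D3(BJ)/def2-SVP. With that fixed, C1-C4 has made 97% of its change in bond order at the transition state. On the hydrogen's old bond, C4-H4 has made 30% of its change in bond order. On its new one, N8-H4 has made 27% of its change in bond order. I want one figure for all three, and on average the three forming and breaking bonds stand at 51% of their change in bond order. Where does that place the saddle point? The blind forecast that the transition state would be central holds: the saddle point is central.

What moves at the top? The vibrational analysis shows a single imaginary frequency of 729i cm-1. Within that mode, of the stretching of the three forming and breaking bonds in the imaginary mode, N8-H4 makes up 75%, and of the stretching of the three forming and breaking bonds in the imaginary mode, C4-H4 makes up 25%.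

Energy is what remains. I fix the convention once: unless something else is named, an energy here is an electronic energy at M06-2X/def2-TZVP on geometries from B3LYP-D3(BJ)/def2-SVP in the gas phase, and a barrier is counted from the separated molecules. I split the climb into its parts, and the 49.0 kcal/mol of electronic energy to distort partner A, the 47.8 kcal/mol of electronic energy to distort partner B and the electronic interaction energy of -39.4 kcal/mol between them add up to the barrier of 57.4 kcal/mol in electronic energy above the separated molecules at B3LYP-D3(BJ)/def2-SVP in the gas phase. I check a second functional and get a 65.2 kcal/mol barrier in electronic energy above the separated molecules at ωB97M-V/def2-TZVP//B3LYP-D3(BJ)/def2-SVP in the gas phase. The reference value for this step is a 66.0 kcal/mol barrier in electronic energy above the separated molecules at M06-2X/def2-TZVP//B3LYP-D3(BJ)/def2-SVP in the gas phase. Against that height, the blind forecast of 44.0 kcal/mol for the barrier in electronic energy above the separated molecules at M06-2X/def2-TZVP//B3LYP-D3(BJ)/def2-SVP in the gas phase was 22.0 kcal/mol too low.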